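I start with `C[C:3](=O)[C@@H:2](N)[CH2:8]O` and read it atom by atom. C3 is a ketone carbon: it carries a methyl group, a doubly bonded oxygen, and C2. C2 carries the amino group and one hydrogen, and it is joined to C8. C8 carries the hydroxyl group and H8.

Now the products, `N/[CH:2]=[CH:8]\O` and `C[CH:3]=O`. The acetyl unit leaves as an aldehyde, and it takes H8 with it. I commit to the bond list. C2-C3 breaks. C8-H8 breaks. C3-H8 forms. C2-C8 rises to a double bond, with the amino group at one end and the hydroxyl group at the other.

What does the saddle point look like? H8 has to pass from C8 to C3 while C2 lets go of C3. The reacting atoms C3, C2, C8 and H8 form a ring of four atoms at the transition state.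

Next I need a convention for the energies, and I fix it now: unless something else is named, an energy here is an electronic energy at B3LYP-D3(BJ)/def2-SVP in the gas phase, and a barrier is counted from the minimum at the reactant end of the path. The saddle point and the minima on both sides were optimised at B3LYP-D3(BJ)/def2-SVP; every other level is a single point on those structures.

My questions stand open. How high is the barrier? By how much does it differ from one level to another? What does the dispersion term do to it?

I take the dispersion term as the starting shift: at B3LYP-D3(BJ)/def2-SVP, in electronic energy, the D3(BJ) dispersion term moves the barrier, counted from the minimum at the reactant end of the path, by 0.1 kcal/mol, which counts as about the same.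

Then I move to another level. In electronic energy in the gas phase, the change from B3LYP-D3(BJ)/def2-SVP to M06-2X/def2-TZVP//B3LYP-D3(BJ)/def2-SVP raises the barrier, counted from the minimum at the reactant end of the path, by 3.4 kcal/mol.

One level remains. In electronic energy in the gas phase, the change from B3LYP-D3(BJ)/def2-SVP to ωB97M-V/def2-TZVP//B3LYP-D3(BJ)/def2-SVP raises the barrier, counted from the minimum at the reactant end of the path, by 3.8 kcal/mol.

Now the reaction energies, in the same order of levels. The geometry's own level yields a reaction energy of 16.6 kcal/mol in electronic energy between the minima at the two ends of the path at B3LYP-D3(BJ)/def2-SVP in the gas phase. Leaving the dispersion term out, I find a reaction energy of 15.5 kcal/mol in electronic energy between the minima at the two ends of the path at B3LYP/def2-SVP//B3LYP-D3(BJ)/def2-SVP in the gas phase. Next comes a reaction energy of 18.7 kcal/mol in electronic energy between the minima at the two ends of the path at M06-2X/def2-TZVP//B3LYP-D3(BJ)/def2-SVP in the gas phase. The remaining single point returns a reaction energy of 19.5 kcal/mol in electronic energy between the minima at the two ends of the path at ωB97M-V/def2-TZVP//B3LYP-D3(BJ)/def2-SVP in the gas phase.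

I close with the barriers themselves, side by side: keeping the structures of the saddle point and of the minima on both sides as B3LYP-D3(BJ)/def2-SVP gave them, the barrier in electronic energy above the minimum at the reactant end of the path in the gas phase is 73.3 kcal/mol at B3LYP-D3(BJ)/def2-SVP, 73.4 kcal/mol at B3LYP/def2-SVP, 76.7 kcal/mol at M06-2X/def2-TZVP and 77.1 kcal/mol at ωB97M-V/def2-TZVP.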